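The bonds to be made and broken in this step are named by the atom labels of the reaction `COC(=O)[c:5]1[n:3][n:9][cH:10][n:4][n:6]1.CS[C:8]#[C:1]C>>COC(=O)[C@:5]12[N:3]=[N:9][C@H:10]([N:4]=[N:6]1)[C:1](C)=[C:8]2SC`. The step drawn here, read from left to right, is a Diels-Alder reaction of an azine with an alkyne. The azine, `COC(=O)[c:5]1[n:3][n:9][cH:10][n:4][n:6]1`, is a six-membered ring of two carbons and four nitrogens. In ring order its atoms are C5, N3, N9, C10, N4 and N6, and the two carbons stand opposite each other, each bonded to two nitrogens. C5 carries a methyl ester group through its carbonyl carbon, and C10 carries a hydrogen. The alkyne, `C[C:1]#[C:8]SC`, has C8 and C1 joined by a triple bond; C8 carries a methylthio group through sulfur, and C1 carries a methyl group. Two bonds form, C5-C8 and C10-C1. No bond breaks as drawn, and the one product, `COC(=O)[C@:5]12[N:3]=[N:9][C@H:10]([N:4]=[N:6]1)[C:1](C)=[C:8]2SC`, holds all the atoms of both reactants. C5-N3, C5-N6, N9-C10 and N4-C10 each drop to a single bond. N3-N9 and N6-N4 each rise to a double bond. C8-C1, a triple bond in the alkyne, is a double bond in the product. The product is bicyclic: C5 and C10 are its bridgeheads, joined by three bridges of two atoms each, namely N3 and N9, N6 and N4, and C8 and C1. C5 is bonded to the ester carbon, N3, N6 and C8, and C10 to its hydrogen, N9, N4 and C1. The sulfur-bearing C8 is bonded to the ester-bearing C5, and the methyl-bearing C1 to C10. The geometries come from B3LYP-D3(BJ)/def2-SVP and stay the same at both levels; each reaction energy is taken between the separate, relaxed molecules of the two sides; the comparison is of electronic energies in the gas phase. The reaction energy of this step is -30.7 kcal/mol at B3LYP/def2-SVP, -43.2 kcal/mol at B3LYP-D3(BJ)/def2-SVP, a shift of -12.5 kcal/mol. In this class, with 182 steps counted, the shift has a median of -8.8 kcal/mol, eight of ten from -11.0 kcal/mol to -6.9 kcal/mol; this step, one of those counted, lies under that span. With a further step of this class in hand, the class's rule gives that step's reaction energy at B3LYP-D3(BJ)/def2-SVP as the one at B3LYP/def2-SVP less 8.8 kcal/mol, allowing 2.2 kcal/mol (how far that span reaches from its median); the margin tells how well the one level can stand in for the other in this class, not how accurate either is. On this step: -30.7 kcal/mol less 8.8 kcal/mol gives -39.5 kcal/mol, where B3LYP-D3(BJ)/def2-SVP gives -43.2 kcal/mol; the two values lie 3.7 kcal/mol apart, outside the margin; the rule aside, 12.5 kcal/mol separates the value at B3LYP/def2-SVP from the value at B3LYP-D3(BJ)/def2-SVP.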